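On seeing `c1cc(cc(F)c1NC(C[N:6]1[C@H](COC)C[C@@H](NC(=O)c2ccc(Cl)s2)C1)=O)-n1ccccc1=O.C=C[CH2:3][Br:2]>>C=C[CH2:3][N@@+:6]1(CC(=O)Nc2ccc(-n3ccccc3=O)cc2F)C[C@H](NC(=O)c2ccc(Cl)s2)C[C@H]1COC.[Br-:2]`, the forecaster thought that N6 would attack C3 and that bromide would leave.

The drawing shows an SN2 attack on an alkyl halide by a tertiary amine. In the drawing, N6 belongs to a five-membered ring and bears three carbons: two of the ring and the methylene of the arm that ends in the anilide. Br2 sits on C3, next to the double bond of the allyl bromide. N6-C3 forms, C3-Br2 breaks, and the product is an ammonium cation beside a bromide anion.

How high should the barrier be? The forecaster reasoned that turning two neutral partners into a cation and an anion would be costly. It reasoned that the neighbouring double bond would ease the displacement at C3 and that bromide would leave readily. It thought that the amide hydrogens could reach the departing bromide and hold it. Against this, the forecaster argued that the groups around N6 would impede attack. It assumed that the carbonyl-bearing arm would reduce the basicity of N6. It expected those hydrogens to hold the bromine in the reactants too, which would reduce the net gain. The forecaster concluded that the balance of these effects would give the barrier.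

What should the two changing bonds look like at the transition state? The forecaster expected C3-Br2 to be clearly stretched beyond its normal length. It expected N6-C3 to stay clearly longer than the product bond, because the groups at N6 should keep it from closing further.

Now the calculation. OrbMol v2 (a neural network potential) supplied the structures and energies. The scale is gas-phase electronic energy, from the complex of the two partners, if nothing else is said.

What is the barrier, then? The calculation shows a 24.0 kcal/mol barrier. The blind forecast of 18.0 kcal/mol for the barrier turned out 6.0 kcal/mol too low. The barrier comes from a single initial conformer.

GFN2-xTB provided both the charges and the Wiberg bond orders. What do the two changing bonds look like at the transition state? The optimised structure has N6-C3 with a bond order of 0.32 at the saddle and C3-Br2 with a bond order of 0.44.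

Next comes the bond to bromine. The computed geometries give C3-Br2 measuring 1.97 Å at the path's start and a C3-Br2 distance of 2.59 Å in the transition structure. The guess of 2.50 Å for C3-Br2 lay 0.09 Å too short.

The bond to nitrogen remains. The structures show N6-C3 of length 1.53 Å at the product end and an N6-C3 distance of 2.04 Å in the transition structure. The guess of 2.05 Å for N6-C3 was 0.01 Å too long. The potential approximates ωB97M-V with def2-TZVPD.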